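At the reactant end of the path lie the two partners, and the reaction as drawn is `C/[CH:2]=[CH:4]/CC#N.Clc1ccc([C:8](=[O:10])[O:3][OH:6])cc1>>C[C@@H:2]1[C@@H:4](CC#N)[O:6]1.Clc1ccc([C:8]([OH:10])=[O:3])cc1`.

As drawn, from left to right, this step is an epoxidation of an alkene by a peracid (the Prilezhaev reaction).

In the alkene, a double bond joins C2 and C4; C2 carries the methyl group and C4 the cyanomethyl group. In the peracid, C8 stands on the chlorinated benzene ring and carries O10 as its carbonyl oxygen and O3 as a single-bonded oxygen. O3 is joined to O6, and O6 holds H6.

The product `C[C@H:2]1[O:6][C@@H:4]1CC#N` contains a three-membered ring of two carbons and one oxygen. The second product is the carboxylic acid `[O:3]=[C:8]([OH:10])c1ccc(Cl)cc1`. Read against the partners, the drawing says this: O6 leaves the peracid and bridges the two alkene carbons, so C2-O6 and C4-O6 form. O6-O3 breaks and O6-H6 breaks, while H6-O10 forms. In the acid, O3-C8 rises to a double bond and C8-O10 drops to a single bond. In the ring, C2-C4 drops to a single bond. The chlorine atom, the benzene ring, the methyl group and the cyano group stay as drawn on both sides.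

For what comes now, barriers are counted from the complex of the two partners; unless something else is named they are given in electronic energy, in the gas phase, at B3LYP-D3(BJ)/def2-SVP, and by bond order is meant the Wiberg bond order in the IAO basis.

Where does the transition state lie? The transition state lies at 41% of the stretch of the path in which the bonds change. The atoms to look at there are O6 with its neighbours C2, C4, O3 and H6, and O10, which receives H6. At 41% of the stretch of the path in which the bonds change the electronic energy at B3LYP-D3(BJ)/def2-SVP in the gas phase is 17.8 kcal/mol above the complex of the two partners, with C2-O6 at 2.13 Å (bond order 0.27), C4-O6 at 2.02 Å (0.33), H6-O10 at 1.59 Å (0.17), O6-H6 at 1.02 Å (0.69), O6-O3 at 1.83 Å (0.52).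

How high is the barrier? The calculation finds a barrier of 17.8 kcal/mol above the complex of the two partners, in electronic energy at B3LYP-D3(BJ)/def2-SVP in the gas phase. Beside it stands a barrier of 26.5 kcal/mol above the complex of the two partners, in electronic energy at ωB97M-V/def2-TZVP//B3LYP-D3(BJ)/def2-SVP in the gas phase.

How far have the forming and breaking bonds come at that point? At the transition state the several forming and breaking bonds stand, on average, at 28% of their change in bond order; under 40% counts as early and over 60% as late, so it is early; the per cent of the stretch measures something else, the place on the way.

Do the bonds change together or one after the other? Along the path O6-O3 changes before O6-H6, and along the path O6-H6 lags behind C4-O6. Around O6, O6-O3 reaches half of its change at 43% of the stretch of the path in which the bonds change, C4-O6 reaches half of its change at 53% of that stretch and C2-O6 reaches half of its change at 60% of that stretch. H6 moves from O6 to O10 in the same step: along the path H6-O10 and O6-H6 change together. The path runs in one stage.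

The bonds to watch next are O6-O3, which breaks, and H6-O10, which forms. At 99% of the stretch of the path in which the bonds change the electronic energy at B3LYP-D3(BJ)/def2-SVP in the gas phase is 30.4 kcal/mol below the complex of the two partners, with C2-O6 at 1.65 Å (bond order 0.81), C4-O6 at 1.52 Å (0.89), H6-O10 at 1.00 Å (0.70), O6-H6 at 1.59 Å (0.16), O6-O3 at 2.30 Å (0.02). At 99% of that stretch the path is not yet at its end: the energy there lies 28.2 kcal/mol above the minimum at the product end of the path. The step carries a -58.6 kcal/mol reaction energy between the minima at the two ends of the path, in electronic energy at B3LYP-D3(BJ)/def2-SVP in the gas phase.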